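In `FC(F)[C:3]#[N+:8][S-:9].C[C:1](C)=[CH:6]c1ccco1>>C[C:1]1(C)[C:3](C(F)F)=[N:8][S:9][C@H:6]1c1ccco1`, a difluoromethyl group sits on C3, two methyl groups sit on C1, and a furan ring, attached through the carbon next to its oxygen, sits on C6, which also carries one hydrogen. C3 belongs to the nitrile sulfide `FC(F)[C:3]#[N+:8][S-:9]`, where it is triple-bonded to N8 and N8 is joined to S9; the drawing places a formal positive charge on N8 and a formal negative charge on S9. Neither fluorine stands on a reacting atom: both are on the carbon next to C3. C1 and C6 are the two ends of the carbon-carbon double bond of `C[C:1](C)=[CH:6]c1ccco1`, and the furan ring stands directly on that double bond at C6. This alkene has two unlike ends, one with two methyl groups and no hydrogen, the other with a hydrogen and the ring. The three-atom chain of the nitrile sulfide also has two unlike ends, C3 and S9. Two pairings of these ends exist, and the product `C[C:1]1(C)[C:3](C(F)F)=[N:8][S:9][C@H:6]1c1ccco1` shows one of them: C3 is bonded to C1, and S9 is bonded to C6. The product is a five-membered ring of three carbons, one nitrogen and one sulfur, drawn with no formal charges. The difluoromethyl group stays on C3, which has a double bond to N8 in the ring. C1 now holds four carbon neighbours: its two methyl groups, C3 and C6. C6 holds S9, C1, the furan ring and a hydrogen, and the drawing gives it a defined configuration. How high is the barrier to this step?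

Energies are electronic, at B3LYP-D3(BJ)/def2-SVP; the barrier is counted from the complex of the two partners; each number in a solvent rests on single points at the gas-phase geometries and is set against the gas phase; 0.5 kcal/mol or less counts as about the same. For this addition the calculation gives a barrier of 11.4 kcal/mol in the gas phase. In acetonitrile the conductor-like model raises the barrier by 0.9 kcal/mol and SMD raises it by 1.5 kcal/mol. In toluene the conductor-like model raises the barrier by 0.5 kcal/mol and SMD raises it by 1.0 kcal/mol: the first counts as about the same as in the gas phase. In the conductor-like model the barrier comes out about the same in acetonitrile and in toluene: 0.4 kcal/mol apart. Charges are IAO charges. The labelled atoms are C3, N8 and S9 of the nitrile sulfide and C1 and C6 of the alkene: C3-C1 and S9-C6 form, C3-N8 drops to a double bond, and C1-C6 drops to a single bond. At the transition state the labelled atoms bear about as much charge, signs aside, as at the reactant end of the path. In every 100 steps computed alike whose labelled atoms bear about as much charge, signs aside, at the transition state, acetonitrile in the conductor-like model lowers the barrier in 46, raises it in 18 and leaves it about the same in 36: this step belongs to the 18 with the higher barrier; in SMD acetonitrile raises this step's barrier.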